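Trust nothing yet but the drawing. At the reactant end of the path lies one molecule, `CC(=O)c1ccc([C@H:9]([O:2][C:4](C)=[O:3])[CH3:5])cc1`, a benzene ring with an acetyl group on one carbon and C9 on the opposite carbon. C9 carries a hydrogen, the methyl carbon C5 and the oxygen O2. O2 is bonded to C4, C4 holds the carbonyl oxygen O3 and a methyl group, and one of the hydrogens on C5 is named H5. The step as drawn is `CC(=O)c1ccc([C@H:9]([O:2][C:4](C)=[O:3])[CH3:5])cc1>>C[C:4]([OH:3])=[O:2].CC(=O)c1ccc([CH:9]=[CH2:5])cc1`. The step drawn here, read from left to right, is an ester pyrolysis (syn elimination of an acid from a carboxylic or carbonic ester).

On the right stand two molecules, the acid `C[C:4](=[O:2])[OH:3]` and the alkene `[CH2:5]=[CH:9]c1ccc(C(C)=O)cc1`. H5 has to travel from C5 to O3, so H5-O3 forms and H5-C5 breaks. C9-O2 breaks as well. The drawing demands more: C5-C9 rises to a double bond, O2-C4 rises to a double bond and C4-O3 drops to a single bond. The ring and the acetyl group are drawn alike on both sides. C9 is a stereocentre on the left, and on the right it is a plain alkene carbon. The reacting atoms H5, O3, C4, O2, C9 and C5 form a ring of six atoms at the transition state.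

Distances and energies have to come from the calculation. The level is B3LYP-D3(BJ)/def2-SVP in the gas phase, the energies are given in electronic energy and a barrier is counted from the minimum at the reactant end of the path, unless something else is named. Bond orders are Wiberg bond orders in the IAO basis and charges are IAO charges.

Which lengths do H5-O3, H5-C5 and C9-O2 show on the climb, and at what energy? The point at 28% of the stretch of the path in which the bonds change has an electronic energy at B3LYP-D3(BJ)/def2-SVP in the gas phase of 28.8 kcal/mol above the minimum at the reactant end of the path, with 1.78 Å for H5-O3 (bond order 0.06), 1.10 Å for H5-C5 (0.86), 1.84 Å for C9-O2 (0.66). Where does the transition state lie? The transition state lies at 62% of the stretch of the path in which the bonds change. And what do H5-O3, H5-C5 and C9-O2 show there? The point at 62% of the stretch of the path in which the bonds change has an electronic energy at B3LYP-D3(BJ)/def2-SVP in the gas phase of 41.3 kcal/mol above the minimum at the reactant end of the path, with 1.38 Å for H5-O3 (bond order 0.31), 1.27 Å for H5-C5 (0.53), 2.13 Å for C9-O2 (0.28).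

How high is this barrier at two levels? The calculation gives a 41.3 kcal/mol barrier in electronic energy above the minimum at the reactant end of the path at B3LYP-D3(BJ)/def2-SVP in the gas phase. Beside it stands a 47.1 kcal/mol barrier in electronic energy above the minimum at the reactant end of the path at ωB97M-V/def2-TZVP//B3LYP-D3(BJ)/def2-SVP in the gas phase. Judged by the bonds, how far has the step come at the transition state? Judged by how far the bond changes have come at the transition state, 51% on average (under 40% early, over 60% late), the transition state is central; the per cent of the stretch says where it lies on the way, which is another measure. Along the path the bonds change in one stage.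

What remains of H5-C5 and C9-O2 past the transition state, and how short is H5-O3 by then? The point at 96% of the stretch of the path in which the bonds change has an electronic energy at B3LYP-D3(BJ)/def2-SVP in the gas phase of 21.8 kcal/mol above the minimum at the reactant end of the path, with 0.99 Å for H5-O3 (bond order 0.75), 1.80 Å for H5-C5 (0.08), 2.32 Å for C9-O2 (0.04). At 96% of that stretch the path is not yet at its end: the energy there lies 13.5 kcal/mol above the minimum at the product end of the path. The step as a whole carries a reaction energy of 8.3 kcal/mol in electronic energy between the minima at the two ends of the path at B3LYP-D3(BJ)/def2-SVP in the gas phase.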